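The problem as it is set. Take the rearrangement `C[O:6][C@H:7](C)[NH:9][NH2:8]>>C[O:6][NH:9][C@H:7](C)[NH2:8]`, in which one molecule gives one molecule. How high is the barrier, and where between the two sides does the transition state stand? On the convention: barriers are counted from the reactant as the data set optimised it on its own; unless something else is named they are given in electronic energy, in the gas phase, at B3LYP-D3/TZVP. The RGD1 data set reports no path followed from this saddle point at a DFT level; it assigned the saddle point to this reaction with a trained classifier; the energies, at B3LYP-D3/TZVP, are the set's own, and the bond orders and charges are ours, at B3LYP-D3(BJ)/def2-SVP on the set's geometries.

I begin with the drawn structures. In the reactant `C[O:6][C@H:7](C)[NH:9][NH2:8]`, C7 carries the methoxy oxygen O6, a methyl group and N9. N9 carries the terminal amino nitrogen N8. In the product `C[O:6][NH:9][C@H:7](C)[NH2:8]`, O6 sits on N9 and N8 sits on C7. The link between C7 and N9 is there on both sides. So two neighbours swap their substituents. I list the changes. C7-O6 breaks. N9-N8 breaks. C7-N8 forms. N9-O6 forms. The reacting atoms C7, O6, N9 and N8 make a ring of four at the saddle point. That much I commit to.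

What height would one guess from the structures alone? The forecaster reasoned that a four-centre exchange of single bonds is costly, and it reasoned that no pi system is at hand to spread the partial bonds. The forecaster thought that the lone pairs on oxygen and on the amino nitrogen could bridge the two centres, and it thought that this would ease the cost somewhat. It therefore expected a barrier like those of uncatalysed gas-phase shifts of this type.

For this case the calculation gives a barrier of 84.7 kcal/mol in electronic energy at B3LYP-D3/TZVP in the gas phase (above the reactant as the data set optimised it on its own). On the height: the blind forecast of 52.0 kcal/mol for the barrier in electronic energy at B3LYP-D3/TZVP in the gas phase (above the reactant as the data set optimised it on its own) lies 32.7 kcal/mol under the calculated value.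

Next I ask about the two sides. The calculation gives a reaction energy of 9.8 kcal/mol in electronic energy at B3LYP-D3/TZVP in the gas phase (between the molecules of the two sides, each as the data set optimised it on its own). For the way back it gives a reverse barrier in electronic energy at B3LYP-D3/TZVP in the gas phase (above the product as the data set optimised it on its own) that comes to 74.8 kcal/mol.

Now the geometry of the ring. The forecaster judged the carbon-oxygen bond to be the strongest of the four, so it expected that bond to be strongly stretched at the saddle point. The forecaster thought the nitrogen-nitrogen bond weaker, and it expected that stretch to be less advanced. The calculated saddle point shows C7-N8 at 1.75 Å and N9-O6 at 2.13 Å and C7-O6 at 2.08 Å and N9-N8 at 1.77 Å at the transition state. On the carbon-oxygen distance: the forecast of 1.95 Å for C7-O6 is 0.13 Å shorter than the calculated value and counts as a hit. On the nitrogen-nitrogen distance: the forecast of 1.85 Å for N9-N8 is 0.08 Å longer than the calculated value and counts as a hit.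

How far has each bond changed? I need a scale for that: charges are IAO charges and bond orders are Wiberg bond orders in the IAO basis, at B3LYP-D3(BJ)/def2-SVP on the data set's geometries. For the two breaking bonds, C7-O6 stands at 76% of its change in bond order at the transition state, and N9-N8 stands at 38% of its change in bond order. Between these two, C7-O6 is further along than N9-N8 at the transition state. For the two forming bonds, C7-N8 stands at 54% of its change in bond order at the transition state, and N9-O6 stands at 23% of its change in bond order. Here the bond order of C7-N8 at the transition state, 0.56, is larger than that of N9-O6, 0.26. The oxygen is the atom I look at next. At the saddle point the calculation finds O6 with a charge of -0.62 e at the transition state beside C7 with a charge of 0.21 e.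

Last question: where does the saddle point stand overall? Over the ring, the four forming and breaking bonds have made 48% of their change in bond order on average. On that count, this is a central transition state.

Answer: a barrier of 84.7 kcal/mol in electronic energy at B3LYP-D3/TZVP in the gas phase (above the reactant as the data set optimised it on its own); a central transition state.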